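Let us begin with what the forecaster could see, and what it could not. It had the structures, the bonds that change and the question asked of it; it had no number from the calculation. Put yourself in the same seat and look at the step as drawn: `NCCn1c(c2c([c:4](ccc2)[Cl:7])c(=O)n1C)=O.c1cc[n-:9]c1>>c12c([c:4](ccc2)-[n:9]2cccc2)c(n(n(CCN)c1=O)C)=O.[Cl-:7]`. In kind, the step is an attack by an anionic nucleophile at a halogen-bearing aromatic carbon. What must change? C4-N9 forms and C4-Cl7 breaks, and the chlorine leaves as chloride.

What would you reason from there? The forecaster judged the ring only moderately activated by its two carbonyl groups. It thought the pyrrolide a weak nucleophile, delocalized and stabilized. The forecaster reasoned that N9 would have to come close to C4 before enough charge flowed into the ring to expel chloride. It expected C4-Cl7 to be clearly stretched at the saddle point, since chloride should depart readily once the ring carbon had rehybridized. The forecaster argued that binding between the two partners would be partly given up as N9 moved to C4. Together with the weak nucleophile and the disturbed ring, that should push the barrier up.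

Now to the calculation. Before any energy, you need the convention: gas-phase electronic energy is meant, measured from the complex of the two partners, where nothing else is named. A neural network potential named OrbMol v2 supplied both energies and geometries.

So how high is the barrier? The computation shows a barrier that comes to 15.7 kcal/mol. The blind forecast of 22.0 kcal/mol for the barrier lies 6.3 kcal/mol over the calculated value. For the step as a whole, you read a reaction energy that comes to -34.7 kcal/mol from start to end of the path, where the products remain together as one complex. The barrier rests on a single initial conformer.

Now turn to the saddle point itself. What bonding do you find there? GFN2-xTB yielded the Wiberg bond orders and the charges. The optimised structure carries C4-N9 with a bond order of 0.39 at the saddle and C4-Cl7 with a bond order of 0.95. And the charge? The pyrrolide has given up charge at the transition state, and the substrate has taken up charge at the transition state.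

Next come the lengths, one bond at a time. For the new bond, you find a C4-N9 length of 2.00 Å at the saddle point. The guess of 1.90 Å for C4-N9 is 0.10 Å shorter than the calculated value. For comparison, you have C4-N9 at 1.42 Å at the product end. What remains is the bond to chlorine. Here the calculation sets C4-Cl7 measuring 1.73 Å at the reactant end beside C4-Cl7 of length 1.77 Å at the transition state. The forecast of 2.12 Å for C4-Cl7 is 0.35 Å longer than the calculated value. The potential mimics ωB97M-V/def2-TZVPD. A shift fitted to DFT on steps of this kind lowered the energy of the saddle point by three tenths of a kcal/mol.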